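The forecaster saw two drawn molecules, the product, the list of bonds that change, the method and the medium; it saw no geometry, no energy and no bond order. The drawings themselves say a good deal. To name the molecules, partner A is `[CH:4]#[N+:9][CH2-:6]`, which bears C4, C6 and N9, and partner B is `[CH2:5]=[CH:8]C(=O)C(C)C`, which bears C5 and C8. In partner A the nitrogen N9 carries a formal positive charge and stands between two carbons: C4, which is drawn with a triple bond to N9, and C6, a methylene carbon with a formal negative charge. In partner B the carbon-carbon double bond joins a terminal methylene carbon, C5, to C8, and C8 bears a ketone carbonyl group whose other side is an isopropyl group. The product `CC(C)C(=O)[C@H:8]1[CH:4]=[N:9][CH2:6][CH2:5]1` contains a five-membered ring. To reach it, C4-C8 forms and C6-C5 forms. The whole change reads `[CH:4]#[N+:9][CH2-:6].CC(C)C(=O)[CH:8]=[CH2:5]>>CC(C)C(=O)[C@H:8]1[CH:4]=[N:9][CH2:6][CH2:5]1`, and in the transition state studied the ketone carbonyl group is s-cis to the reacting double bond beside it.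

From these drawings the forecaster reasoned that the negatively charged end of partner A would act as the nucleophile. It thought that the ketone should polarise the double bond of partner B, so that the terminal carbon would be the site open to attack. The forecaster inferred that the methylene carbon of partner A would reach for this terminal carbon in the manner of a conjugate addition, and that the other new bond would complete the ring. For that reason the contact between the two methylene carbons was expected to be the tighter one at the saddle point, while the contact at the carbon bearing the acyl group was expected to remain the more open one. The forecaster judged that a very reactive three-atom partner facing a double bond conjugated to a carbonyl group should have closely spaced frontier orbitals. A low climb from the complex of the two molecules was therefore expected. The forecaster concluded that both molecules would keep nearly their starting shapes at the top of the climb, so that the transition state should come early.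

The optimised saddle point is taken up bond by bond, beginning with the ring closure at the substituted carbon. The structure has C4-C8 at 2.54 Å at the transition state, against C4-C8 at 1.53 Å at the product end of the path. The blind forecast of 2.72 Å for C4-C8 at the transition state is 0.18 Å longer than the calculated value. The second ring closure joins the two methylene carbons, and there the same structure has C6-C5 at 2.36 Å, against C6-C5 at 1.55 Å at the product end of the path. On this distance, the blind forecast of 2.22 Å for C6-C5 at the transition state is 0.14 Å shorter than the calculated value and counts as a hit.

Lengths say where the atoms stand; how much bonding has developed between them is a separate question and needs a definition: by bond order is meant the Wiberg bond order in the IAO basis, by charge the IAO charge, at B3LYP-D3(BJ)/def2-SVP. In this measure, C4-C8 stands at 17% of its change in bond order at the transition state, and C6-C5 stands at 27% of its change in bond order. Two bonds already present in the starting molecules can be read in the same way: the calculation finds a bond order of 1.64 for C8-C5 and a bond order of 1.45 for N9-C6. Averaged over the new bonds, the two forming bonds have made 22% of their change in bond order on average. As to the place of the saddle point along the path, the blind forecast that the transition state would be early holds: the saddle point is early.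

Electron density also moves between the molecules at this geometry: partner A has given up 0.16 e of charge at the transition state, and partner B has taken up 0.16 e of charge at the transition state.

The remaining question is how high the saddle point lies, and this calls for a convention: unless something else is named, an energy here is an electronic energy with zero-point energy at ωB97M-V/def2-TZVP on geometries from B3LYP-D3(BJ)/def2-SVP in the gas phase, and a barrier is counted from the complex of the two partners. The climb can be split into the cost of bending each molecule and what the bent molecules get back from each other. In this splitting the 9.7 kcal/mol of electronic energy to distort partner A, the 2.9 kcal/mol of electronic energy to distort partner B and the electronic interaction energy of -15.0 kcal/mol between them add up to the barrier of -2.4 kcal/mol in electronic energy above the separated molecules at B3LYP-D3(BJ)/def2-SVP in the gas phase. Beyond the saddle point the ring closes with a -64.1 kcal/mol reaction energy in electronic energy with zero-point energy between the minima at the two ends of the path at ωB97M-V/def2-TZVP//B3LYP-D3(BJ)/def2-SVP in the gas phase. Counted from the complex, the computed path has a 7.2 kcal/mol barrier in electronic energy with zero-point energy above the complex of the two partners at ωB97M-V/def2-TZVP//B3LYP-D3(BJ)/def2-SVP in the gas phase. The blind forecast of 6.5 kcal/mol for the barrier in electronic energy with zero-point energy above the complex of the two partners at ωB97M-V/def2-TZVP//B3LYP-D3(BJ)/def2-SVP in the gas phase lies 0.7 kcal/mol under the calculated value and counts as a hit.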